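What happens, atom by atom, in this step: `CC(=O)O[C@H]1C(C)(C)[C@@H:8]2[CH:2]=[CH:3][C@H:5]1[C:6](=O)[O:7]2>>O=[C:6]=[O:7].CC(=O)O[C@H]1C(C)(C)[CH:8]=[CH:2][CH:3]=[CH:5]1`?

Start with the reactant and what sits at its two bridgehead carbons, C5 and C8. C5 carries one hydrogen and is bonded to C3, to the carbonyl carbon C6, and to a ring carbon that bears the acetoxy group. C8 carries one hydrogen and is bonded to C2, to the ester oxygen O7, and to a ring carbon that bears two methyl groups.

As drawn, from left to right, this step is a retro-Diels-Alder loss of carbon dioxide from the bicyclic adduct of a 2-pyrone and an alkene.

Three two-atom bridges join C5 and C8 as drawn: C2 and C3, linked by a double bond; C6 and O7, the cyclic ester unit; and the two carbons with the acetoxy and methyl groups. No atom in the drawing bears a formal charge.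

Now take the bonds one at a time. C5-C6 breaks, and C8-O7 breaks. These two breaks cut out the bridge of C6 and O7 as a molecule of its own, carbon dioxide. O7-C6 rises to a double bond, and the carbonyl oxygen on C6 is the other oxygen of that molecule. In the remaining bridge of the alkene, C3-C2 drops to a single bond. C5-C3 rises to a double bond, and C2-C8 rises to a double bond. The second product is a cyclohexadiene, its ring made of six carbons, and the chain C8, C2, C3, C5 is its diene.

Every structure stays as optimised in the gas phase; a solvent model changes the energy alone; one level serves throughout, B3LYP-D3(BJ)/def2-SVP, and the energies are electronic; barriers are heights above the reactant at its lowest located minimum. This step's barrier stands at 31.7 kcal/mol in the gas phase and at 30.8 kcal/mol in a conductor-like polarizable continuum model of toluene, a shift of -0.9 kcal/mol with the change of medium. Looking at all 400 counted steps of this class, a median shift of -0.9 kcal/mol is found, and a span of -1.2 kcal/mol to -0.3 kcal/mol for eight of ten; this step, itself counted, lies within that span. When a further step of the class is taken up, the estimate of the barrier in the conductor-like model of toluene is the value in the gas phase less 0.9 kcal/mol, the margin being 0.6 kcal/mol, the farthest that the span runs from its median; the margin tells how well the one medium's barrier can stand in for the other's, nothing on the continuum model's accuracy; at 0.6 kcal/mol the margin is over half of the median's 0.9 kcal/mol: the rule says which way the barrier shifts rather than how far. For the step at hand, 31.7 kcal/mol less 0.9 kcal/mol gives 30.8 kcal/mol, the very value computed in the conductor-like model of toluene, to the tenth; with nothing taken off the gap would be 0.9 kcal/mol. On the same geometries the more reliable ωB97M-V/def2-TZVP gives this step a gas-phase barrier of 38.7 kcal/mol.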